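`CC(=O)OCc1ccc(-[n:1]2[n:2][n:7][c:3](C)[n:8]2)cc1`

Look at the ring as drawn and ask what sits on it. The ring has five atoms, four nitrogens and one carbon. N1 carries a benzene ring, and the para position of that benzene ring holds a methylene linked to the ester group. C3 carries a methyl group. N2 and N7 carry nothing, and N8 stands between C3 and N1. Here is the step: `CC(=O)OCc1ccc(-[n:1]2[n:2][n:7][c:3](C)[n:8]2)cc1>>CC(=O)OCc1ccc([N-:1][N+:8]#[C:3]C)cc1.[N:2]#[N:7]`. As drawn, from left to right, this step is a loss of dinitrogen from a 2,5-disubstituted tetrazole to a nitrile imine.

Which bonds must go? C3-N7 breaks and N1-N2 breaks, so N2 and N7 leave as dinitrogen. What stays behind? A chain in which N1, still on the benzene ring, has the formal negative charge and N8 has the formal positive one, with C3 still bearing its methyl group.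

What should all that cost? From the structures one would expect the methyl group and the benzene ring to give only weak help, with the ester group too remote to matter. The forecaster reasoned that the ring's stabilisation must be sacrificed and two bonds broken before the nitrogen triple bond pays back. It expected the products to pair a very stable diatomic with a high-energy dipole. The forecaster concluded that the fragmentation should be uphill in electronic energy, and that the barrier should lie above the reaction energy.

Now for energies, and you need the convention. Barriers are counted from the minimum at the reactant end of the path; unless something else is named they are given in electronic energy, in the gas phase, at ωB97M-V/def2-TZVP//B3LYP-D3(BJ)/def2-SVP. For this saddle point the calculation finds a barrier of 46.5 kcal/mol in electronic energy above the minimum at the reactant end of the path at ωB97M-V/def2-TZVP//B3LYP-D3(BJ)/def2-SVP in the gas phase. The blind forecast of 38.0 kcal/mol for the barrier in electronic energy above the minimum at the reactant end of the path at ωB97M-V/def2-TZVP//B3LYP-D3(BJ)/def2-SVP in the gas phase came out 8.5 kcal/mol too low.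

What happens if you keep the geometries and swap the method? With the saddle point and the minima on both sides kept as optimised at B3LYP-D3(BJ)/def2-SVP, the barrier in electronic energy above the minimum at the reactant end of the path in the gas phase comes to 38.9 kcal/mol at B3LYP-D3(BJ)/def2-SVP, 35.5 kcal/mol at B3LYP-D3(BJ)/def2-TZVP, 47.3 kcal/mol at PBE0-D3(BJ)/def2-SVP, 45.1 kcal/mol at PBE0-D3(BJ)/def2-TZVP and 46.5 kcal/mol at ωB97M-V/def2-TZVP. Now take the changes one at a time. In electronic energy in the gas phase, the change from B3LYP-D3(BJ)/def2-SVP to B3LYP-D3(BJ)/def2-TZVP//B3LYP-D3(BJ)/def2-SVP lowers the barrier, counted from the minimum at the reactant end of the path, by 3.3 kcal/mol. In electronic energy in the gas phase, the change from B3LYP-D3(BJ)/def2-SVP to PBE0-D3(BJ)/def2-SVP//B3LYP-D3(BJ)/def2-SVP raises the barrier, counted from the minimum at the reactant end of the path, by 8.4 kcal/mol. In electronic energy in the gas phase, the change from B3LYP-D3(BJ)/def2-SVP to PBE0-D3(BJ)/def2-TZVP//B3LYP-D3(BJ)/def2-SVP raises the barrier, counted from the minimum at the reactant end of the path, by 6.2 kcal/mol.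

And if you surround the molecule with a continuum? Going from the gas phase to a conductor-like polarizable continuum model of acetonitrile at B3LYP-D3(BJ)/def2-SVP, in electronic energy, moves the barrier, counted from the minimum at the reactant end of the path, by 0.8 kcal/mol, which counts as about the same. Going from the gas phase to the SMD (solvation model based on density) continuum model of acetonitrile at B3LYP-D3(BJ)/def2-SVP, in electronic energy, raises the barrier, counted from the minimum at the reactant end of the path, by 1.6 kcal/mol. Then you try the other solvent. Going from the gas phase to a conductor-like polarizable continuum model of toluene at B3LYP-D3(BJ)/def2-SVP, in electronic energy, moves the barrier, counted from the minimum at the reactant end of the path, by 0.6 kcal/mol, which counts as about the same. Going from the gas phase to the SMD (solvation model based on density) continuum model of toluene at B3LYP-D3(BJ)/def2-SVP, in electronic energy, raises the barrier, counted from the minimum at the reactant end of the path, by 1.3 kcal/mol.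

Where does the step lead? The path has a reaction energy in electronic energy between the minima at the two ends of the path at B3LYP-D3(BJ)/def2-SVP in the gas phase that comes to 17.9 kcal/mol. It also has a reaction energy in electronic energy between the minima at the two ends of the path at ωB97M-V/def2-TZVP//B3LYP-D3(BJ)/def2-SVP in the gas phase that comes to 19.8 kcal/mol. The blind forecast of 21.0 kcal/mol for the reaction energy in electronic energy between the minima at the two ends of the path at ωB97M-V/def2-TZVP//B3LYP-D3(BJ)/def2-SVP in the gas phase came out 1.2 kcal/mol too high, which counts as a hit.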